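If I take this one saddle point to other levels of theory, how far does its barrier differ from level to level?

Start with the bonds that change, as drawn in `C[C@H:4]1[CH:7]=[C:9](Cl)[CH2:2][C:8](=O)[O:1]1>>C/[CH:4]=[CH:7]\[C:9](Cl)=[CH2:2].O=[C:8]=[O:1]`. C2-C8 breaks and C4-O1 breaks. C2-C9 rises to a double bond, C7-C4 rises to a double bond, and O1-C8 rises to a double bond, while C9-C7 drops to a single bond. Walk round the ring as drawn and you pass six atoms: O1, C8, C2, C9, C7 and C4. C8 carries the carbonyl oxygen, C9 the chlorine and C4 the methyl group. Now look at what leaves. O1 and C8 go off with the carbonyl oxygen as `O=C=O`, and the chain C2, C9, C7, C4 stays behind, with its chlorine and its methyl group, as the diene `C=C(Cl)/C=C\C`.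

The step drawn here, read from left to right, is a retro-hetero-Diels-Alder loss of carbon dioxide from a 3,6-dihydro-2-pyranone to a diene.

The saddle point and the minima on both sides were optimised at B3LYP-D3(BJ)/def2-SVP, and every other level is a single point on those geometries. That leaves two open questions for you. What does going to each of the other levels do to the barrier? And how high is the barrier at each of them?

Energies are given in electronic energy at B3LYP-D3(BJ)/def2-SVP in the gas phase, unless something else is named, and a barrier is counted from the reactant at its lowest located minimum.

Let us take the single points one at a time, one method after another, and look at the shifts before any barrier.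

Set against B3LYP-D3(BJ)/def2-SVP, B3LYP/6-31G(d)//B3LYP-D3(BJ)/def2-SVP moves the barrier, counted from the reactant at its lowest located minimum, by 1.0 kcal/mol, which counts as about the same, both in electronic energy in the gas phase.

Keeping that basis set, we take another method, and set against B3LYP-D3(BJ)/def2-SVP, M06-2X/6-31G(d)//B3LYP-D3(BJ)/def2-SVP raises the barrier, counted from the reactant at its lowest located minimum, by 10.0 kcal/mol, both in electronic energy in the gas phase.

A third method comes next, and set against B3LYP-D3(BJ)/def2-SVP, ωB97X-D/6-311+G(d,p)//B3LYP-D3(BJ)/def2-SVP raises the barrier, counted from the reactant at its lowest located minimum, by 3.9 kcal/mol, both in electronic energy in the gas phase.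

That third method has one other basis set to try, and set against B3LYP-D3(BJ)/def2-SVP, ωB97X-D/def2-TZVP//B3LYP-D3(BJ)/def2-SVP raises the barrier, counted from the reactant at its lowest located minimum, by 5.3 kcal/mol, both in electronic energy in the gas phase.

And the barriers themselves, in the same order of levels? On the geometries optimised at B3LYP-D3(BJ)/def2-SVP, the saddle point's and those of the minima on both sides, the barrier in electronic energy above the reactant at its lowest located minimum in the gas phase comes to 41.9 kcal/mol at B3LYP-D3(BJ)/def2-SVP, 42.9 kcal/mol at B3LYP/6-31G(d), 51.9 kcal/mol at M06-2X/6-31G(d), 45.8 kcal/mol at ωB97X-D/6-311+G(d,p) and 47.1 kcal/mol at ωB97X-D/def2-TZVP.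

Now the other end of the step, the diene and carbon dioxide apart from each other, again starting from the level of the geometry. The calculation finds a 5.8 kcal/mol reaction energy in electronic energy between the separate, relaxed molecules of the two sides at B3LYP-D3(BJ)/def2-SVP in the gas phase. Next in the series stands a 3.7 kcal/mol reaction energy in electronic energy between the separate, relaxed molecules of the two sides at B3LYP/6-31G(d)//B3LYP-D3(BJ)/def2-SVP in the gas phase. Then comes a 12.5 kcal/mol reaction energy in electronic energy between the separate, relaxed molecules of the two sides at M06-2X/6-31G(d)//B3LYP-D3(BJ)/def2-SVP in the gas phase. The third method gives a 5.3 kcal/mol reaction energy in electronic energy between the separate, relaxed molecules of the two sides at ωB97X-D/6-311+G(d,p)//B3LYP-D3(BJ)/def2-SVP in the gas phase. The series closes with a 4.7 kcal/mol reaction energy in electronic energy between the separate, relaxed molecules of the two sides at ωB97X-D/def2-TZVP//B3LYP-D3(BJ)/def2-SVP in the gas phase.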